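Start with the structure, `[H]/[N:4]=[C:3](\C)[C:1](=O)[O:7]N`. C3 is an imine carbon: it carries a methyl group, a double bond to N4, and a single bond to the carbonyl carbon C1. N4 has one hydrogen. C1 has its carbonyl oxygen and a single bond to O7, and O7 in turn carries an amino group. So the aminooxy group sits on the acyl carbon, one atom away from the imine carbon.

The product is `C[C:3]1([O:7]N)[NH:4][C:1]1=O`. Here the aminooxy group has moved over by one carbon. C1-O7 breaks and C3-O7 forms. The nitrogen closes onto the carbonyl carbon, so C1-N4 forms, and C3-N4 drops to a single bond. What comes out as drawn is a three-membered ring of C1, C3 and N4, with the carbonyl group still on C1 and with methyl and aminooxy both on C3. The whole change is written `[H]/[N:4]=[C:3](\C)[C:1](=O)[O:7]N>>C[C:3]1([O:7]N)[NH:4][C:1]1=O`.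

At the saddle point the reacting atoms C1, C3, N4 and O7 form a ring of four atoms. Two bonds form and one breaks in this single step.

For somebody who wants to know whether this rearrangement is worth thinking about, the questions are plain. How high is the barrier? What does the product cost against the starting material? And how much does the answer depend on the level chosen for the energy?

A word on conventions: unless something else is named, an energy here is an electronic energy at B3LYP-D3(BJ)/def2-SVP in the gas phase, and a barrier is counted from the minimum at the reactant end of the path. The saddle point and the minima on both sides were optimised there, and every other level is a single point on those structures.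

At the geometry's own level the calculation finds a barrier of 78.2 kcal/mol in electronic energy above the minimum at the reactant end of the path at B3LYP-D3(BJ)/def2-SVP in the gas phase. For the product end it gives a reaction energy of 33.4 kcal/mol in electronic energy between the minima at the two ends of the path at B3LYP-D3(BJ)/def2-SVP in the gas phase.

What does the dispersion term contribute? Leaving it out gives a barrier of 78.3 kcal/mol in electronic energy above the minimum at the reactant end of the path at B3LYP/def2-SVP//B3LYP-D3(BJ)/def2-SVP in the gas phase, and at B3LYP-D3(BJ)/def2-SVP, in electronic energy, the D3(BJ) dispersion term moves the barrier, counted from the minimum at the reactant end of the path, by 0.1 kcal/mol, which counts as about the same. The product end then shows a reaction energy of 33.6 kcal/mol in electronic energy between the minima at the two ends of the path at B3LYP/def2-SVP//B3LYP-D3(BJ)/def2-SVP in the gas phase.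

Next come the two levels with the other basis set. One of them yields a barrier of 81.9 kcal/mol in electronic energy above the minimum at the reactant end of the path at M06-2X/def2-TZVP//B3LYP-D3(BJ)/def2-SVP in the gas phase. Set against the geometry's own level, in electronic energy in the gas phase, the change from B3LYP-D3(BJ)/def2-SVP to M06-2X/def2-TZVP//B3LYP-D3(BJ)/def2-SVP raises the barrier, counted from the minimum at the reactant end of the path, by 3.7 kcal/mol. The accompanying value for the product is a reaction energy of 31.1 kcal/mol in electronic energy between the minima at the two ends of the path at M06-2X/def2-TZVP//B3LYP-D3(BJ)/def2-SVP in the gas phase.

The remaining level returns a barrier of 81.5 kcal/mol in electronic energy above the minimum at the reactant end of the path at ωB97M-V/def2-TZVP//B3LYP-D3(BJ)/def2-SVP in the gas phase, with a reaction energy of 33.1 kcal/mol in electronic energy between the minima at the two ends of the path at ωB97M-V/def2-TZVP//B3LYP-D3(BJ)/def2-SVP in the gas phase. As for its shift, in electronic energy in the gas phase, the change from B3LYP-D3(BJ)/def2-SVP to ωB97M-V/def2-TZVP//B3LYP-D3(BJ)/def2-SVP raises the barrier, counted from the minimum at the reactant end of the path, by 3.2 kcal/mol.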